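`CCOC(=O)[C:8]1=[CH:6][O:1][C:2]1(C)C>>CCOC(=O)[C:8]([CH:6]=[O:1])=[C:2](C)C` and `C[C:2]1(C)[O:1][CH:6]=[C:8]1C(=O)C(F)(F)F>>C[C:2](C)=[C:8](C(=O)C(F)(F)F)[CH:6]=[O:1]`.

Taken from left to right as drawn, the one reaction is a four-electron ring opening of a 2H-oxete and so is the other.

The two structures differ in a single group on C8: the ethoxycarbonyl member carries an ethoxycarbonyl group there, the trifluoroacetyl member a trifluoroacetyl group. On the left-hand side each member is a four-membered ring of one oxygen and three carbons, holding one double bond. The ring runs O1, C2, C8, C6, with the double bond between C6 and C8 and two methyl groups on C2. On the right-hand side the ring is open: each member is a chain in which C6 is a carbonyl carbon bearing its hydrogen, and C2 still carries its methyl groups. The O1-C2 bond of the left-hand side is gone. C6-C8 drops to a single bond. O1-C6 rises to a double bond, and C8-C2 rises to a double bond. No pair of atoms is newly joined. On both sides the changed group is attached through its own carbonyl carbon to C8, the atom shared by C6-C8 and C8-C2, and so it stands directly on an atom whose bonds change. Its ethoxy part in the ethoxycarbonyl member and its trifluoromethyl part in the trifluoroacetyl member lie further off.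

The same structures, optimised at B3LYP-D3(BJ)/def2-SVP, are used for both kinds of energy, and the harmonic frequencies come from that level; neither the level nor the medium changes: each number is a reaction energy at B3LYP-D3(BJ)/def2-SVP in the gas phase; one definition serves both members: right-hand side less left-hand side, taken between the reactant and the product, each at its lowest located minimum; two reaction energies within 1.0 kcal/mol of each other are too close to call; otherwise the more negative one is named as the lower; each free energy is that of ideal gases at 1 atm and 298.15 K.

In electronic energy the ethoxycarbonyl member shows a reaction energy of -18.7 kcal/mol, the trifluoroacetyl member one of -13.3 kcal/mol; the ethoxycarbonyl member's reaction energy is the lower of the two, by 5.4 kcal/mol.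

Taken in free energy, the reaction energy is -20.4 kcal/mol in the ethoxycarbonyl member's case and -14.7 kcal/mol in the trifluoroacetyl member's; the two differ by 5.7 kcal/mol, with the ethoxycarbonyl member the lower.

Subtracting the ethoxycarbonyl member's reaction energy from the trifluoroacetyl member's gives the energy of a formal exchange: the trifluoroacetyl member's reaction forwards, the ethoxycarbonyl member's backwards.

On going from electronic energy to free energy the reaction energy of the ethoxycarbonyl member shifts by -1.7 kcal/mol, the one of the trifluoroacetyl member by -1.4 kcal/mol; the difference was +5.4 kcal/mol and becomes +5.7 kcal/mol: a change of 0.3 kcal/mol.

For this class the count runs over 368 pairs, which draw on 264 reactions: by size, reaction energies shift by 1.4 kcal/mol in the median and differences change by 0.4 kcal/mol; eight in ten differences change by no more than 0.7 kcal/mol; a lower member is named in electronic energy in 303 pairs; in free energy that member stays lower in 290, gives way in none, and the call is too close in 13; this pair is part of that count.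

In the case of one more pair from this class, carry the difference in electronic energy over unchanged; eight times out of ten the difference in free energy lies within 0.7 kcal/mol of that; of the 303 ranked pairs the ranking survives in 290; one reaction energy alone shifts by 1.4 kcal/mol in the median, at least double the 0.4 kcal/mol of a difference; the counts compare one setting with the other and give no verdict on the harmonic treatment.

This pair's own difference changes by 0.3 kcal/mol between the two settings, within the rule's 0.7 kcal/mol; in electronic energy as in free energy, the lower reaction energy belongs to the ethoxycarbonyl member.

How often such an estimate holds was counted on some computed cases of the class; for further cases it may hold less often.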